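What happens to the bonds, and at what energy, in the step `Fc1ccc([N:1]=[N+:8]=[N-:7])cc1.Fc1cc(F)cc([C:6]#[N:5])c1>>Fc1ccc(-[n:1]2[n:8][n:7][n:5][c:6]2-c2cc(F)cc(F)c2)cc1`?

N1-C6 and N7-N5 have to form, and the drawing has no bond to break. The atoms of N8-N7 and C6-N5 remain joined, and how much bond order these two give up is an open question. As drawn, from left to right, this step is a 1,3-dipolar cycloaddition of an organic azide to a cyano group. Partner A is `[N-:7]=[N+:8]=[N:1]c1ccc(F)cc1`, which bears N1, N7 and N8, and partner B is `[N:5]#[C:6]c1cc(F)cc(F)c1`, which bears N5 and C6. N8 stands between N1 and N7, so the two ends of that chain attach to the two ends of C6-N5. N1 carries a fluorophenyl ring, and C6 carries a difluorophenyl ring. The product, `Fc1ccc(-n2nnnc2-c2cc(F)cc(F)c2)cc1`, holds a five-membered ring of four nitrogens and one carbon.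

Do the new bonds form in one stage or in two? Along the path the bonds change in one stage. The charges are IAO charges and the bond orders are of Wiberg's kind, in the IAO basis, at B3LYP-D3(BJ)/def2-SVP. The optimised transition state, with a single imaginary frequency of 454i cm-1, has lengths of 1.94 Å for N1-C6 and 2.03 Å for N7-N5 at the transition state. Toward the other end of the path, the ring bonds reach an N1-C6 distance of 1.36 Å at the product end of the path and an N7-N5 distance of 1.35 Å.

How far has each new bond come at the saddle point? N1-C6 has made 32% of its change in bond order at the transition state, and N7-N5 has made 30% of its change in bond order. N1-C6 and N7-N5 are about equally far along at the transition state. The saddle point is early. Among the bonds already present, the calculation has N8-N7 with a bond order of 2.11 at the transition state and C6-N5 with a bond order of 2.42.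

Which partner gives electrons on the way to this point? Partner A has given up 0.05 e of charge at the transition state, and partner B has taken up 0.05 e of charge at the transition state. On the azide end, the reactant has N1 with a charge of -0.27 e at the reactant end of the path and the saddle point has N1 with a charge of -0.17 e at the transition state. Which pairing of frontier orbitals lies closer? The gap from the HOMO of partner B to the LUMO of partner A at B3LYP-D3(BJ)/def2-SVP, 6.5 eV, is larger than the gap from the HOMO of partner A to the LUMO of partner B at B3LYP-D3(BJ)/def2-SVP, 4.3 eV.

How high is the barrier? Energies are given in electronic energy at ωB97M-V/def2-TZVP//B3LYP-D3(BJ)/def2-SVP in the gas phase and a barrier is counted from the complex of the two partners, unless something else is named. The calculation gives a 33.0 kcal/mol barrier above the complex of the two partners, in electronic energy at ωB97M-V/def2-TZVP//B3LYP-D3(BJ)/def2-SVP in the gas phase. What does it cost to bend each partner into shape, and what does their contact return? The 26.2 kcal/mol of electronic energy to distort partner A, the 10.9 kcal/mol of electronic energy to distort partner B and the electronic interaction energy of -16.1 kcal/mol between them add up to the barrier of 21.0 kcal/mol in electronic energy above the separated molecules at B3LYP-D3(BJ)/def2-SVP in the gas phase.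

Where does the step end? The path closes with a reaction energy of -23.7 kcal/mol between the minima at the two ends of the path, in electronic energy at ωB97M-V/def2-TZVP//B3LYP-D3(BJ)/def2-SVP in the gas phase.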